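`CS[C:1](=[S:7])[O:4][C@H:8](C(=O)C(F)(F)F)[CH3:3]`

H3-S7 has to be made, and H3-C3 and C8-O4 have to be broken, in the step drawn as `CS[C:1](=[S:7])[O:4][C@H:8](C(=O)C(F)(F)F)[CH3:3]>>CS[C:1]([SH:7])=[O:4].O=C(C(F)(F)F)[CH:8]=[CH2:3]`.

The step drawn here, read from left to right, is a Chugaev elimination.

What is the molecule on the left? It is `CS[C:1](=[S:7])[O:4][C@@H:8]([CH3:3])C(=O)C(F)(F)F`, a methyl xanthate. C1 carries a methylthio group, a double bond to S7 and a single bond to O4. O4 links C1 to C8, a stereocentre that bears one hydrogen, the methyl carbon C3 and a trifluoroacetyl group. H3 is one of the three hydrogens on C3.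

What stands on the right? There are two separate molecules. One is `CS[C:1](=[O:4])[SH:7]`, in which C1 bears the methylthio group, a double bond to O4 and a single bond to S7, and S7 bears the former H3. The other is `[CH2:3]=[CH:8]C(=O)C(F)(F)F`, a vinyl ketone with the methylene end C3 on C8 and the trifluoroacetyl group on C8.

How do the bonds change between the two sides? H3 passes from C3 to S7: H3-S7 is the new bond and H3-C3 is lost. C8-O4 breaks, and this parts the two product molecules. C3-C8 rises to a double bond, O4-C1 rises to a double bond, and C1-S7 drops to a single bond.

One set of geometries, optimised at B3LYP-D3(BJ)/def2-SVP, serves both levels; electronic energies in the gas phase are used throughout; a reaction energy is the difference between the separate, relaxed molecules of the two sides. At B3LYP/def2-SVP this step's reaction energy is 7.0 kcal/mol; at B3LYP-D3(BJ)/def2-SVP it is 13.6 kcal/mol: a shift of +6.6 kcal/mol. Within the class, over 148 counted steps, shifts run from +5.4 kcal/mol to +10.0 kcal/mol in eight cases of ten, with a median of +7.6 kcal/mol; this step is among those counted and lies inside that span. For a further step of this class, the estimate of the reaction energy at B3LYP-D3(BJ)/def2-SVP is the value at B3LYP/def2-SVP plus 7.6 kcal/mol, with a margin of 2.4 kcal/mol, as far as that span reaches from the median; the margin tells how well the one level can stand in for the other in this class, not how accurate either is. For this step the rule yields 7.0 kcal/mol plus 7.6 kcal/mol, that is 14.6 kcal/mol, against 13.6 kcal/mol at B3LYP-D3(BJ)/def2-SVP; the two values lie 1.0 kcal/mol apart, inside the margin.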